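Which bonds have to be made and broken in `C/[N:6]=[C:5](\c1c(F)c(F)c(F)c(F)c1F)[O:9][C:7](C)=O>>C[N:6]([C:5](c1c(F)c(F)c(F)c(F)c1F)=[O:9])[C:7](C)=O`?

The step drawn here, read from left to right, is a Mumm rearrangement.

N6-C7 is the new bond, and O9-C7 is the bond that is lost. Two other bonds change their order: C5-O9 rises to a double bond, and C5-N6 drops to a single bond. The four reacting atoms are therefore C5, N6, O9 and C7.

What does the reactant look like around these atoms? C5 has three partners: a pentafluorophenyl ring, O9 by a single bond and N6 by a double bond. N6 carries a methyl group besides C5. O9 links C5 to C7, and C7 belongs to an acetyl group, where it bears a methyl group and a carbonyl oxygen with no label.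

What else sits at the reacting atoms? The six-membered ring on C5 has a fluorine on each of its five other carbons. None of the four reacting atoms carries a hydrogen, and neither structure as drawn has a formal charge. The pentafluorophenyl ring on C5, the methyl group on N6, and the methyl group and carbonyl oxygen on C7 stay attached on both sides of the arrow.

What is new in the product? N6 now bears three carbons: its methyl carbon, C5 and C7. O9 is now the carbonyl oxygen of C5, so two carbonyl groups stand on the one nitrogen.

The geometries come from B3LYP-D3(BJ)/def2-SVP; the barriers, electronic energies in the gas phase, count from the reactant at its lowest located minimum. At B3LYP-D3(BJ)/def2-SVP this step's barrier is 20.2 kcal/mol, at B3LYP-D3(BJ)/def2-TZVP 20.0 kcal/mol: a move by -0.2 kcal/mol. Eight of ten of the 39 steps of its class computed alike show a move between -0.5 kcal/mol and +0.5 kcal/mol, with a median of 0.0 kcal/mol: this step lies inside that span. A small median move, 0.0 kcal/mol: on a next step of this class computed alike allow for 0.5 kcal/mol around the barrier at B3LYP-D3(BJ)/def2-SVP with the median added: so near the sum came to the barrier at B3LYP-D3(BJ)/def2-TZVP in eight of ten or more of these steps. For this step the sum is 20.2 kcal/mol and the barrier at B3LYP-D3(BJ)/def2-TZVP 20.0 kcal/mol: 0.2 kcal/mol apart, within the allowance.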